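`CO[CH2:6][CH2:5][NH:1][CH:9]=[O:4]`

Question: what does a methoxy group on C6, in place of a hydrogen, do to the barrier of this fragmentation of a formamide?

Both members carry the same chain. N1 bears the formyl group, whose carbon C9 is doubly bonded to O4, and N1 is joined through C5 to C6. In the methoxy member, `CO[CH2:6][CH2:5][NH:1][CH:9]=[O:4]`, C6 bears the methoxy group; in the hydrogen member, `[CH3:6][CH2:5][NH:1][CH:9]=[O:4]`, a hydrogen stands in its place. The varied group thus sits directly on a reacting atom, the carbon that gives up H6. In the step, written for the methoxy member as `CO[CH2:6][CH2:5][NH:1][CH:9]=[O:4]>>CO[CH:6]=[CH2:5].[H]/[N:1]=[CH:9]/[OH:4]`, C6-H6 breaks, O4-H6 forms and C5-N1 breaks. The reacting atoms form a ring of six atoms at the transition state. The fragments are an alkene, `C=COC` or `C=C`, and `[H]/N=C/O`.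

From the structures alone, the forecaster reasoned that C5 would become electron-poor as nitrogen leaves with the bonding electrons. It expected a lone pair of the methoxy oxygen to feed into the developing double bond between the two carbons and to stabilise the transition state. The forecaster thought the methoxy group would also weaken the bond from C6 to the migrating hydrogen. Against this it expected some inductive withdrawal by the oxygen. The forecaster concluded that donation would prevail and that the methoxy member would have the lower barrier.

For all energies that come now, the level is ωB97M-V/def2-TZVP//B3LYP-D3(BJ)/def2-SVP in the gas phase and the energies are given in electronic energy, unless something else is named; a barrier is counted from the minimum at the reactant end of the path. On which member lies below: the blind forecast that the methoxy member would have the lower barrier does not hold: the barrier in electronic energy above the minimum at the reactant end of the path at ωB97M-V/def2-TZVP//B3LYP-D3(BJ)/def2-SVP in the gas phase for the hydrogen member, 64.2 kcal/mol, is lower than that for the methoxy member, 67.4 kcal/mol. Stated as one difference, the barrier in electronic energy above the minimum at the reactant end of the path at ωB97M-V/def2-TZVP//B3LYP-D3(BJ)/def2-SVP in the gas phase of the methoxy member lies 3.2 kcal/mol above that of the hydrogen member. The blind forecast of 2.0 kcal/mol for the gap by which the methoxy member would lie below the other, both barriers taken in electronic energy above the minimum at the reactant end of the path at ωB97M-V/def2-TZVP//B3LYP-D3(BJ)/def2-SVP in the gas phase, came out 5.2 kcal/mol too large.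

Next the transition states. For the terms used here, the bond orders are of Wiberg's kind, in the IAO basis, at B3LYP-D3(BJ)/def2-SVP. The group stands on C6. The bond to ask about is C6-H6, with its partner O4-H6. In the calculation, at the transition state of the methoxy member, C6-H6 and O4-H6 are about equally far along, and at the transition state of the hydrogen member, C6-H6 and O4-H6 are about equally far along. Setting the two saddle points side by side, the two members are about the same in the O4-H6 distance, the C6-H6 distance, the C5-N1 distance, the share of its change in bond order that O4-H6 has made, the share of its change in bond order that C6-H6 has made and the share of its change in bond order that C5-N1 has made, all at the transition state.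

Where the step ends is the remaining item: the reaction energy in electronic energy between the minima at the two ends of the path at ωB97M-V/def2-TZVP//B3LYP-D3(BJ)/def2-SVP in the gas phase for the methoxy member, 26.9 kcal/mol, is lower than that for the hydrogen member, 30.6 kcal/mol.

The geometry's own level comes at the end. There the methoxy member has a 64.4 kcal/mol barrier in electronic energy above the minimum at the reactant end of the path at B3LYP-D3(BJ)/def2-SVP in the gas phase for the methoxy member. The optimised path of the other shows a 61.9 kcal/mol barrier in electronic energy above the minimum at the reactant end of the path at B3LYP-D3(BJ)/def2-SVP in the gas phase for the hydrogen member.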